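Take the ring in `C[C:2]1=[C:8](c2ccccc2F)[O:3][C:9](=[O:7])[C:10]1=[O:4]` and walk round it, noting what each atom carries. It is a five-membered ring of four carbons and one oxygen, and none of its atoms bears a hydrogen. C2 carries a methyl group and is double-bonded to C8. C8 carries a phenyl ring with a fluorine in the ortho position, and it is also bonded to the ring oxygen O3. The methyl group and the fluorinated aryl group therefore stand on the two ends of the same carbon-carbon double bond. O3 links C8 to C9. C9 is the carbon of an ester group: it bears the carbonyl oxygen O7 and is bonded to O3 and C10. C10 is a ketone carbon bearing O4, and it closes the ring by its bond to C2. Two carbonyl carbons, C9 and C10, thus sit side by side in the ring.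

The step as drawn is `C[C:2]1=[C:8](c2ccccc2F)[O:3][C:9](=[O:7])[C:10]1=[O:4]>>C[C:2]([C:8](c1ccccc1F)=[O:3])=[C:10]=[O:4].[C-:9]#[O+:7]`.

As drawn, from left to right, this step is a loss of carbon monoxide from a furan-2,3-dione to an alpha-oxoketene.

Two bonds break, and both of them are bonds to C9: O3-C9 and C9-C10. That takes C9 out of the ring with O7 still attached. The pair leaves as `[C-:9]#[O+:7]`, drawn with a formal minus charge on C9 and a formal plus charge on O7. C9-O7 rises to a triple bond. No new pair of atoms becomes bonded in this step; everything else is a change of order between atoms that were already joined.

With C9 gone, the rest of the ring is an open chain, `C[C:2](=[C:10]=[O:4])[C:8](=[O:3])c1ccccc1F`. O3 stays on C8, and O3-C8 rises to a double bond, so C8 is now a ketone carbon. C2-C8 drops to a single bond. C10-C2 rises to a double bond, so C10 is now the middle carbon of a ketene, with C2 on one side and O4 on the other. C10-O4 is drawn double on both sides of the arrow. C2 now stands between the ketone carbon C8 and the ketene carbon C10. The aryl group stays on C8 and the methyl group stays on C2 from start to finish.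

At B3LYP-D3(BJ)/def2-SVP in the gas phase: electronic energies, counted from the minimum at the reactant end of the path; a bond's progress is the share made of its change in Wiberg bond order between the path's two ends.

The step has a barrier of 34.0 kcal/mol and a reaction energy of +23.9 kcal/mol.

The saddle point in numbers: O3-C9 2.12 Å (bond order 0.22) and C9-C10 2.13 Å (bond order 0.32).

72%: so far, on the mean, the two breaking bonds have come at the saddle point; over 158 steps of the class, computed alike, the median is 69%, and the middle eight tenths run from 65% to 74%: this step lies inside that span.

Cut in two at their median reaction energy, +18.8 kcal/mol, these steps part so: the less uphill half has its saddle points at a median of 67%, the other half at 72%: in this class the bonds have come less far at the saddle points of the less uphill steps; this step is of the more uphill half.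

Beside two other classes computed alike, from the most downhill on, each with its median reaction energy and the median of how far the bonds have come at its saddle points: an epoxidation of an alkene by a peracid (the Prilezhaev reaction), 120 steps: -52.6 kcal/mol, 28%; a six-electron ring closure of a dienylketene to a cyclohexa-2,4-dienone, 94 steps: -28.2 kcal/mol, 28%; this step's class, 158 steps: +18.8 kcal/mol, 69%.

Of every 100 steps of this step's class 78 have the bond in O3-C9's place further along at the saddle point, 0 the one in C9-C10's place, and in 22 the two are level or no call can be made; in this step O3-C9 is the further along.

Eight of ten or more of the steps of this step's class keep within 5 points of its median; allow for as much on a next step of the class; less far the less uphill that next step is. B3LYP-D3(BJ)/def2-SVP puts this step's reaction energy too high: on the same geometries ωB97M-V/def2-TZVP gives +16.4 kcal/mol. At ωB97M-V/def2-TZVP the median reaction energy for this step's class would be about +12 kcal/mol in place of +18.8 kcal/mol.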